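We begin with the ring of five reacting atoms at the saddle point, and we put the whole step on the board to read that ring off the structures: `CC(C)/[CH:2]=[S+:4]/[O-:9].COC(=O)[CH:7]=[CH2:5]>>COC(=O)[C@@H:7]1[O:9][S:4][C@@H:2](C(C)C)[CH2:5]1`. The step drawn here, read from left to right, is a 1,3-dipolar cycloaddition of a sulfine (a thiocarbonyl oxide) to an alkene.

On the left, C2 carries the isopropyl group and a double bond to S4. S4 bears the formal positive charge and is joined to O9, which bears the formal negative charge. In the partner, C7 carries the methyl ester group and a double bond to C5, a methylene end. Going round the ring, we pass C2, S4, O9, C7 and C5. Two bonds form, C2-C5 and O9-C7. C2-S4 drops to a single bond, and C5-C7 drops to a single bond in the same step. In the product, the isopropyl group stays on C2 and the ester group on C7. The saddle point we are looking at is exo, with the ester carbonyl group s-cis to the reacting C5-C7 double bond.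

We locate that saddle point and the minima on both sides at B3LYP-D3(BJ)/def2-SVP in the gas phase. Every other level we meet is a single point on those geometries. How high is the barrier at each level? How far does the number differ from one level to the next? We keep one convention on the board: unless something else is named, an energy here is an electronic energy at B3LYP-D3(BJ)/def2-SVP in the gas phase, and a barrier is counted from the separated molecules.

We take the shifts ahead of the barriers. The dispersion term stands at the head of our list: at B3LYP-D3(BJ)/def2-SVP, in electronic energy, the D3(BJ) dispersion term lowers the barrier, counted from the separated molecules, by 8.9 kcal/mol. Now the next of our levels: set against B3LYP-D3(BJ)/def2-SVP, ωB97M-V/def2-TZVP//B3LYP-D3(BJ)/def2-SVP raises the barrier, counted from the separated molecules, by 12.0 kcal/mol, both in electronic energy in the gas phase. The remaining level completes the list: set against B3LYP-D3(BJ)/def2-SVP, ωB97X-D/6-311+G(d,p)//B3LYP-D3(BJ)/def2-SVP raises the barrier, counted from the separated molecules, by 8.4 kcal/mol, both in electronic energy in the gas phase.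

Now we write down the barriers themselves, in the same order. The level of the geometries has a 4.6 kcal/mol barrier in electronic energy above the separated molecules at B3LYP-D3(BJ)/def2-SVP in the gas phase. Next on the board comes a 13.5 kcal/mol barrier in electronic energy above the separated molecules at B3LYP/def2-SVP//B3LYP-D3(BJ)/def2-SVP in the gas phase. The calculation then arrives at a 16.6 kcal/mol barrier in electronic energy above the separated molecules at ωB97M-V/def2-TZVP//B3LYP-D3(BJ)/def2-SVP in the gas phase. The column closes with a 13.0 kcal/mol barrier in electronic energy above the separated molecules at ωB97X-D/6-311+G(d,p)//B3LYP-D3(BJ)/def2-SVP in the gas phase.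

What remains is the energy of the whole step, from the two reactants to the product, and we keep the same order once more. We start with a -42.8 kcal/mol reaction energy in electronic energy between the separate, relaxed molecules of the two sides at B3LYP-D3(BJ)/def2-SVP in the gas phase. Beside it we write a -34.4 kcal/mol reaction energy in electronic energy between the separate, relaxed molecules of the two sides at B3LYP/def2-SVP//B3LYP-D3(BJ)/def2-SVP in the gas phase. The third entry is a -34.3 kcal/mol reaction energy in electronic energy between the separate, relaxed molecules of the two sides at ωB97M-V/def2-TZVP//B3LYP-D3(BJ)/def2-SVP in the gas phase. The final entry is a -40.5 kcal/mol reaction energy in electronic energy between the separate, relaxed molecules of the two sides at ωB97X-D/6-311+G(d,p)//B3LYP-D3(BJ)/def2-SVP in the gas phase.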